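Start with what is drawn. One partner is `[CH:5]#[N+:3][NH-:8]`, a chain of three heavy atoms: carbon C5 carries one hydrogen, the middle nitrogen N3 bears the formal positive charge, and the end nitrogen N8 bears one hydrogen and the formal negative charge. The other is `CCO[C:9](C)=[CH2:2]`, an alkene whose carbon C9 holds both an ethoxy group and a methyl group, while C2 is a plain methylene end. The product `CCO[C@@:9]1(C)[NH:8][N:3]=[CH:5][CH2:2]1` is a ring of five atoms. To get there, C5-C2 forms and N8-C9 forms, so the substituted carbon C9 ends up next to the ring nitrogen that keeps its hydrogen. C2-C9 drops to a single bond. In the drawing C5 and N3 go from a triple bond to a double bond. The reacting atoms form a ring of five atoms at the transition state.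

How high is the climb to that saddle point, and which of the several numbers that go by the name of barrier is meant? A convention comes before any number: what follows is electronic energy at ωB97M-V/def2-TZVP on geometries from B3LYP-D3(BJ)/def2-SVP in the gas phase wherever nothing else is named, with each barrier counted from the separated molecules. On that footing the calculation finds a 10.1 kcal/mol barrier in electronic energy above the separated molecules at ωB97M-V/def2-TZVP//B3LYP-D3(BJ)/def2-SVP in the gas phase.

What does the vibrational bookkeeping do to this number? The zero-point energy is the opening correction, and with it the saddle point shows an 11.2 kcal/mol barrier in electronic energy with zero-point energy above the separated molecules at ωB97M-V/def2-TZVP//B3LYP-D3(BJ)/def2-SVP in the gas phase. The enthalpy of activation is the heat content of the transition state minus that of the starting molecules, thermal energy included. For this step, going from electronic energy to enthalpy at B3LYP-D3(BJ)/def2-SVP in the gas phase moves the barrier, counted from the separated molecules, by 0.7 kcal/mol, which counts as about the same.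

Free energy is the quantity that goes into a rate, and here the reading changes. By the computed frequencies, going from electronic energy to free energy (harmonic, 1 atm) at B3LYP-D3(BJ)/def2-SVP in the gas phase raises the barrier, counted from the separated molecules, by 11.9 kcal/mol. That correction leaves a 21.9 kcal/mol barrier in free energy (harmonic, 1 atm) above the separated molecules at ωB97M-V/def2-TZVP//B3LYP-D3(BJ)/def2-SVP in the gas phase.

How are the softest vibrations handled? With the other treatment the step has a 22.7 kcal/mol barrier in free energy (low modes after Grimme, 1 atm) above the separated molecules at ωB97M-V/def2-TZVP//B3LYP-D3(BJ)/def2-SVP in the gas phase.

The last choice is the standard state. Quoted with both of these choices made, the same saddle point carries a 20.8 kcal/mol barrier in free energy (low modes after Grimme, 1 M) above the separated molecules at ωB97M-V/def2-TZVP//B3LYP-D3(BJ)/def2-SVP in the gas phase.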